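Question: in the step `CC(=O)[CH:3]=[N+:4]=[N-:8].C[C:6](C1CC1)=[S:9]>>CC(=O)[C@H:3]1[N:4]=[N:8][C@:6](C)(C2CC2)[S:9]1`, which bonds change between the labelled atoms, and what barrier does the step have in two kinds of calculation, set beside the steps of its class?

C3 carries an acetyl group and one hydrogen and is doubly bonded to N4, which bears the formal positive charge. N8, the terminal nitrogen, is doubly bonded to N4 and bears the formal negative charge. In the other molecule, C6 carries a methyl group and a cyclopropyl ring and is doubly bonded to S9. As drawn, from left to right, this step is a 1,3-dipolar cycloaddition of a diazo compound to a thiocarbonyl group.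

The new bond C3-S9 joins the diazo carbon to sulfur, and the new bond N8-C6 joins the terminal nitrogen to the thiocarbonyl carbon. C3-N4 drops to a single bond, and S9-C6 drops to a single bond. The product has a new five-membered ring of C3, N4, N8, C6 and S9, and it bears no formal charges. C3 now bears S9 beside its acetyl group and hydrogen, and C6 bears N8 beside its methyl group and cyclopropyl ring.

The geometries come from B3LYP-D3(BJ)/def2-SVP; the barriers, electronic energies in the gas phase, count from the separated molecules. This step's barrier reads 8.0 kcal/mol at B3LYP-D3(BJ)/def2-SVP and 12.0 kcal/mol at B3LYP-D3(BJ)/def2-TZVP, a move by +4.0 kcal/mol. The 41 steps of its class computed alike show +3.2 kcal/mol in the median for that change, eight of ten between +2.3 kcal/mol and +4.1 kcal/mol: this step lies inside that span. What carries over to a next step computed alike is the barrier at B3LYP-D3(BJ)/def2-SVP plus the class's median, with an allowance of 0.9 kcal/mol, as an estimate of the barrier at B3LYP-D3(BJ)/def2-TZVP: it held in eight of ten or more of these steps. Left as it stands, this step's 8.0 kcal/mol at B3LYP-D3(BJ)/def2-SVP lies 4.0 kcal/mol from its barrier at B3LYP-D3(BJ)/def2-TZVP; with the median added the sum reads 11.2 kcal/mol and misses by 0.8 kcal/mol: within the allowance. The 41 steps counted include this step.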